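In `O=[S@:5](c1ccccc1)[O:4][CH2:7][C:8]#[C:2]c1c(F)c(F)c(F)c(F)c1F>>O=[S@:5](c1ccccc1)(=[O:4])[C:2](c1c(F)c(F)c(F)c(F)c1F)=[C:8]=[CH2:7]`, the sulfur S5 on the left carries a phenyl ring, one oxygen drawn double and the singly bonded oxygen O4. O4 is joined to the methylene carbon C7, C7 to the alkyne carbon C8, and C8 by a triple bond to C2, which bears a pentafluorophenyl ring. As drawn, from left to right, this step is a [2,3] rearrangement of a propargyl sulfinate to an allenyl sulfone.

The chain S5, O4, C7, C8, C2 holds five atoms, with the sulfur at one end and the aryl-bearing alkyne carbon at the other. The new bond on the product side is C2-S5, and it joins those two ends. The bond that is gone is C7-O4, which cuts the methylene carbon away from oxygen. O4 is then bonded to sulfur alone: O4-S5 rises to a double bond, and the product has two oxygens drawn double on S5. Sulfur has three neighbours on the left and four on the right, the fourth being C2. In the product, C2 bears the sulfonyl group and the pentafluorophenyl ring, and its remaining link is to C8. C2-C8 is a triple bond on the left and a double bond on the right. C8-C7 rises to a double bond. C8 carries no hydrogen and no substituent, and it stands between two double bonds, with C7 as the methylene end of the allene.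

Only the level of the energy changes: the geometries are those of B3LYP-D3(BJ)/def2-SVP; each reaction energy is taken between the reactant and the product, each at its lowest located minimum; electronic energies in the gas phase are used throughout. At B3LYP-D3(BJ)/def2-SVP this step's reaction energy is 0.3 kcal/mol; at B3LYP-D3(BJ)/def2-TZVP it is -12.7 kcal/mol: a shift of -13.0 kcal/mol; the reaction energy's sign turns between the two levels. Within the class, over 78 counted steps, shifts run from -15.3 kcal/mol to -13.1 kcal/mol in eight cases of ten, with a median of -14.3 kcal/mol; among those counted, this step lies over that span. With a further step of this class in hand, take 14.3 kcal/mol off its reaction energy at B3LYP-D3(BJ)/def2-SVP to estimate the one at B3LYP-D3(BJ)/def2-TZVP, usually to within 1.2 kcal/mol (how far the span above reaches from its median); such a margin covers the move from one level to the other and says nothing of the error left at the second. For this step the rule yields 0.3 kcal/mol less 14.3 kcal/mol, that is -14.0 kcal/mol; the calculation at B3LYP-D3(BJ)/def2-TZVP has -12.7 kcal/mol, a gap of 1.3 kcal/mol, outside the margin.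

How often such an estimate holds was counted on some computed cases of the class; for further cases it may hold less often.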